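I have two bonds to deal with in `C([C@H]1COc2ccccc2O1)[N:3](CC)CC.CNC([CH2:1][Cl:9])=O>>c12OC[C@@H](Oc1cccc2)C[N+:3]([CH2:1]C(=O)NC)(CC)CC.[Cl-:9]`: N3-C1 forms and C1-Cl9 breaks. The change drawn is a halide displacement at carbon by a tertiary amine. Now I read the groups off the drawing. N3 carries three carbon groups: two ethyl groups and a methylene group. That methylene group is joined to a ring. The ring has six atoms, two of them oxygen, and it shares an edge with a benzene ring. C1 is a methylene carbon. It holds Cl9 on one side and the amide carbonyl carbon on the other. The amide nitrogen carries a methyl group. In the product, N3 has four carbon groups and a formal positive charge. Cl9 stands alone as chloride, with a formal negative charge. So two neutral molecules appear on the left and two ions on the right.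

I have my questions now. How long are the two reacting bonds at the transition state? How straight is the arrangement of N3, C1 and Cl9? I take the lengths. The optimised structure has lengths of 2.02 Å for N3-C1 and 2.36 Å for C1-Cl9 at the saddle point. I set beside these C1-Cl9 measuring 1.79 Å at the start of the path and N3-C1 measuring 1.51 Å at the product end. Now the arrangement of the three reacting atoms. What angle do they make at C1? I read N3-C1-Cl9 at 165° in the transition state.

I turn to the bonding now, and GFN2-xTB yielded charges and Wiberg bond orders. What does each reacting bond carry? The computation gives an N3-C1 bond order of 0.39 at the saddle point and a C1-Cl9 bond order of 0.48. Charge is my next concern. Two partners meet here, the substrate and the chloroacetamide. Which one gives charge, and which one takes it? The substrate has given up charge at the transition state, and the chloroacetamide has taken up charge at the saddle point.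

One question remains: how high is this step? Now I want the height, and energies are gas-phase electronic energy, measured from the partners' complex, unless said otherwise. The geometries and energies were produced by a neural network potential named OrbMol v2. The calculation puts the step at a 33.4 kcal/mol barrier. A single starting conformer stands behind the barrier. The potential approximates ωB97M-V with def2-TZVPD.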